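Next to the moving part of `c1cccc(c1)[C:4](=[O:2])[NH:5][c:3]1cc(cs1)-c1ncccc1`, molecule A, sit a carbonyl carbon C4, which carries the oxygen O2 and a phenyl ring, and a nitrogen N5, which carries the hydrogen H5 and a thiophene ring entered at C3; that ring carbon is also bonded to the ring sulfur. Next to the moving part of `O=[C:6]([OH:12])[C:7](=[O:11])[NH:8][c:10]1c2c(c(OC)cc1)[nH]c(C(=O)O)cc2=O`, molecule B, sit a carbonyl carbon C7, which carries the oxygen O11 and the carboxylic acid carbon C6, and a nitrogen N8, which carries the hydrogen H8 and a fused ring system entered at C10. The acid carbon C6 holds the hydroxyl oxygen O12.

The step, each time, is a rotation around the carbon-nitrogen bond of an N-aryl amide. At the moving part the drawings are alike in this: each nitrogen holds a hydrogen and an aromatic ring carbon, and each carbonyl carbon holds its oxygen. They differ in the remaining group on the carbonyl carbon, a phenyl ring in molecule A and a carboxylic acid in molecule B. These molecules differ in more than the groups next to the axis. Molecule A has a pyridine ring on its thiophene, while the fused rings of molecule B carry a methoxy group, a ring ketone, a ring nitrogen with its hydrogen and another carboxylic acid.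

Behind the geometries and energies stands OrbMol v2 (a neural network potential). What does the motion do in molecule A? The side of O2 of molecule A is held by C3 at the start and by H5 at the end. At the saddle point C4-N5 of molecule A comes to 1.45 Å; it is 1.37 Å at the start and 1.38 Å at the end. A turn about N5-C3 of molecule A comes with the motion. OrbMol v2 approximates ωB97M-V in def2-TZVPD. Molecule B faces the same questions. The side of O11 of molecule B is held by C10 at the start and by H8 at the end. C7-N8 of molecule B moves from 1.35 Å through 1.42 Å at the transition state to 1.36 Å. How far does H8 stand from the acid hydroxyl along the way? At the start the distance H8···O12 of molecule B is 2.2 Å, at the transition state 3.7 Å, at the end 3.9 Å. Other axes join in: the group joined through C10-N8 of molecule B turns as well, and C7-C6 of molecule B turns as well on the way.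

What do the energies give? Barriers count from the first minimum, in gas-phase electronic energy. The profiles contain a climb of 14.4 kcal/mol to the saddle point for molecule A and a saddle point 19.4 kcal/mol above the start for molecule B. One starting conformer of each molecule was followed. The step of molecule A ends 1.4 kcal/mol above its start. One saddle point was found in each molecule, and more may exist. The end of molecule B lies 6.5 kcal/mol above the start. The barrier of molecule B is 5.0 kcal/mol higher than that of molecule A.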